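In `CO[c:4]1o[cH:3][cH:7][cH:2]1.Fc1cccc([CH:6]=[O:5])c1>>CO[C@:4]12O[C@H:3]([CH:7]=[CH:2]1)[C@@H:6](c1cccc(F)c1)[O:5]2`, two bonds have to be made: C3-C6 and C4-O5. Nothing has to be broken outright: C6-O5 drops to a single bond, as do C3-C7 and C2-C4, and C7-C2 rises to a double bond. The four carbons C4, C2, C7 and C3 belong to the furan ring, whose oxygen joins C3 to C4, and C4 carries the methoxy group. C6 and O5 are the carbon and the oxygen of the aldehyde group, and C6 carries the fluorophenyl ring. As drawn, from left to right, this step is a hetero-Diels-Alder reaction of a diene with a heterodienophile. In the product, C3 and C4 are linked by three bridges: the ring oxygen, the C7-C2 unit and the C6-O5 unit. C4 now carries three oxygen atoms.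

The saddle point of this step and the minima on both sides were optimised at B3LYP-D3(BJ)/def2-SVP in the gas phase, and every other level named here is a single point on those geometries. At the saddle point the reacting atoms form a ring of six atoms, and the transition state is exo. How high does this saddle point lie above the separated molecules, and how far does that number differ from one level to the next? What does each level give for the energy between the two sides of the reaction? The level is B3LYP-D3(BJ)/def2-SVP in the gas phase, the energies are given in electronic energy and a barrier is counted from the separated molecules, unless something else is named.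

The shifts come ahead of the barriers themselves. With B3LYP-D3(BJ)/def2-SVP as the reference, M06-2X/6-31G(d)//B3LYP-D3(BJ)/def2-SVP moves the barrier, counted from the separated molecules, by no more than 0.9 kcal/mol, in electronic energy in the gas phase: the two values count as about the same. For the second single-point level, with B3LYP-D3(BJ)/def2-SVP as the reference, PBE0-D3(BJ)/def2-TZVP//B3LYP-D3(BJ)/def2-SVP gives a barrier, counted from the separated molecules, that is 1.2 kcal/mol lower, in electronic energy in the gas phase. As for the barriers themselves, on the geometries optimised at B3LYP-D3(BJ)/def2-SVP, the saddle point's and those of the minima on both sides, the barrier in electronic energy above the separated molecules in the gas phase comes to 15.3 kcal/mol at B3LYP-D3(BJ)/def2-SVP, 14.4 kcal/mol at M06-2X/6-31G(d) and 14.1 kcal/mol at PBE0-D3(BJ)/def2-TZVP.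

Now the two sides of the reaction, each taken as relaxed molecules. The optimised structures give a reaction energy of 1.8 kcal/mol between the separate, relaxed molecules of the two sides, in electronic energy at B3LYP-D3(BJ)/def2-SVP in the gas phase. The first single point on them yields a reaction energy of -6.4 kcal/mol between the separate, relaxed molecules of the two sides, in electronic energy at M06-2X/6-31G(d)//B3LYP-D3(BJ)/def2-SVP in the gas phase. The second yields a reaction energy of -2.8 kcal/mol between the separate, relaxed molecules of the two sides, in electronic energy at PBE0-D3(BJ)/def2-TZVP//B3LYP-D3(BJ)/def2-SVP in the gas phase.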